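`Clc1ccc([C:9](=[O:4])[CH2:7][B:2]2OCCCO2)cc1>>Clc1ccc([C:9]([O:4][B:2]2OCCCO2)=[CH2:7])cc1`

`Fc1c(F)c(F)c([C:9](=[O:4])[CH2:7][B:2]2OCCCO2)c(F)c1F>>Fc1c(F)c(F)c([C:9]([O:4][B:2]2OCCCO2)=[CH2:7])c(F)c1F`

The two reactions drawn here belong to one class: read from left to right, each is a 1,3-shift of boron from carbon to oxygen in an alpha-boryl ketone.

What stays the same in the 4-chlorophenyl member and the pentafluorophenyl member is the reacting chain. Each reactant is a ketone: C9 is double-bonded to O4 and single-bonded to the methylene carbon C7, and C7 carries the boron atom, B2. The boron-containing ring has six members, namely boron, two oxygens and three carbons, and it comes through untouched in both reactions.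

The bond changes are shared as well. B2-O4 forms and B2-C7 breaks. C7-C9 rises to a double bond, and C9-O4 drops to a single bond.

The one group that differs is the aryl ring on C9. In the 4-chlorophenyl member it is a benzene ring with chlorine on the para carbon and hydrogen on the other four free ring positions. In the pentafluorophenyl member all five of those ring positions carry fluorine. In both, the group is bonded directly to C9, the atom between C7 and O4. C9 keeps all three of its neighbours, and the bond to the group neither forms nor breaks.

Each product has a terminal methylene, C7, double-bonded to C9, and C9 still bears its aryl ring and O4. O4 now links C9 to B2, which has three oxygens around it and no carbon.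

The zero of both barriers is the reactant at its lowest located minimum; two barriers that lie 1.0 kcal/mol or less apart count as too close to call; all barriers here are electronic energies in the gas phase; both levels use one set of geometries, optimised at B3LYP-D3(BJ)/def2-SVP.

The barriers at B3LYP/def2-SVP are 25.7 kcal/mol for the 4-chlorophenyl member and 27.8 kcal/mol for the pentafluorophenyl member; the 4-chlorophenyl member's is the lower by 2.1 kcal/mol.

The 4-chlorophenyl member comes to a barrier of 27.2 kcal/mol at B3LYP-D3(BJ)/def2-SVP, the pentafluorophenyl member to one of 30.3 kcal/mol; the 4-chlorophenyl member's is the lower by 3.1 kcal/mol.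

The barriers move by +1.5 kcal/mol for the 4-chlorophenyl member and by +2.5 kcal/mol for the pentafluorophenyl member between B3LYP/def2-SVP and B3LYP-D3(BJ)/def2-SVP: the gap (the pentafluorophenyl member's barrier less the 4-chlorophenyl member's) goes from +2.1 kcal/mol to +3.1 kcal/mol and so moves by 1.0 kcal/mol.

Across 30 counted pairs of 35 reactions in this class, barriers move by 0.7 kcal/mol in the median, gaps by 0.6 kcal/mol, each taken without its sign; in eight of ten pairs the gap moves by 1.1 kcal/mol at most; taken over the 21 pairs whose gap is called at B3LYP/def2-SVP: the same order at B3LYP-D3(BJ)/def2-SVP in 19, the other order in none, too close to call in 2; this pair is one of those counted.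

For a further pair of this class, the gap at B3LYP-D3(BJ)/def2-SVP is estimated as the gap at B3LYP/def2-SVP, plus or minus 1.1 kcal/mol in eight cases of ten; a single barrier moves further, though by less than twice as much: 0.7 kcal/mol in the median against 0.6 kcal/mol; none of these numbers says how accurate either level is.

Here the gap moves by 1.0 kcal/mol, which is within the allowance of 1.1 kcal/mol; the 4-chlorophenyl member has the lower barrier at B3LYP/def2-SVP and at B3LYP-D3(BJ)/def2-SVP alike: the order holds.

How often such an estimate holds was counted on some computed cases of the class; for further cases it may hold less often.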